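Before any numbers, I read the groups around the reacting atoms straight from the drawing: `COc1ccc([C:4](=O)[O:1]/[C:8](C)=[N:7]/C)cc1>>COc1ccc([C:4](=O)[N:7](C)[C:8](C)=[O:1])cc1`.

The step drawn here, read from left to right, is a Mumm rearrangement.

On the left-hand side, C4 is a carbonyl carbon attached to a benzene ring, and that ring has a methoxy group at the position opposite C4. A single bond links C4 to O1, and O1 links on to C8. C8 carries a methyl group and a double bond to N7, and N7 carries a methyl group of its own. This molecule is an isoimide, with the aroyl group on the oxygen. C4 and N7 have no bond between them here: O1 and C8 stand in the chain that connects them.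

The right-hand molecule is an imide. N7 is the central atom, with three neighbours: its methyl carbon, C8 and C4. C4 belongs to the aroyl group, and C8 belongs to an acetyl group, with O1 as its carbonyl oxygen.

Comparing the two sides, the N7-C4 bond is new. The O1-C4 bond is gone, so C4 passes from O1 to N7. C8-O1 rises to a double bond. C8-N7 drops to a single bond. O1 starts with two neighbours, C4 and C8, and ends with C8 alone. N7 starts with two neighbours and ends with three, all joined by single bonds.

All energies are electronic energies in the gas phase; the geometries come from B3LYP-D3(BJ)/def2-SVP and stay the same at both levels; reaction energies are differences between the reactant and the product, each at its lowest located minimum.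

From B3LYP-D3(BJ)/def2-SVP to B3LYP-D3(BJ)/def2-TZVP this step's reaction energy goes from -15.8 kcal/mol to -14.5 kcal/mol: a shift of +1.3 kcal/mol.

In this class, with 147 steps counted, the median shift is +2.1 kcal/mol, with eight of ten between +1.2 kcal/mol and +2.8 kcal/mol; among those counted, this step lies inside that span.

As to a further step of the class, the reaction energy at B3LYP-D3(BJ)/def2-TZVP is estimated as the one at B3LYP-D3(BJ)/def2-SVP plus 2.1 kcal/mol; the margin is 0.9 kcal/mol, as far as that span reaches from the median; the margin tells how well the one level can stand in for the other in this class, not how accurate either is.

For this step the rule yields -15.8 kcal/mol plus 2.1 kcal/mol, that is -13.7 kcal/mol, against -14.5 kcal/mol at B3LYP-D3(BJ)/def2-TZVP; the difference, 0.8 kcal/mol, is inside the margin.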